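Two bonds have to be made in `C/[N+:5]([O-:7])=[CH:9]/c1ccc(F)cc1.C/[CH:8]=[CH:6]\C=O>>C[N:5]1[O:7][C@@H:8](C)[C@@H:6](C=O)[C@@H:9]1c1ccc(F)cc1`: C9-C6 and O7-C8. Nothing is drawn as lost outright, but C9-N5 drops to a single bond, and C6-C8 drops to a single bond as well. N5-O7 is a single bond on both sides of the drawing. On the left, N5 carries a methyl group and a formal plus charge, O7 carries a formal minus charge, and C9 holds the fluorophenyl ring and one hydrogen. In the alkene, C6 holds the formyl group and C8 holds a methyl group. By the drawing, C9 ends up on C6, O7 ends up on C8, and N5, O7, C8, C6 and C9 make up a ring of five atoms in the product. That ring holds three stereocentres, at C8, C6 and C9. The formyl group stays on C6 and the fluorophenyl ring stays on C9.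

The step drawn here, read from left to right, is a 1,3-dipolar cycloaddition of a nitrone to an alkene.

The transition state in this calculation is endo, with the formyl group s-cis to the reacting C6-C8 double bond. Two things matter to a chemist planning this step: how high the pass stands and where on the path it sits.

The setting, unless another is named: electronic energy, B3LYP-D3(BJ)/def2-SVP, the gas phase, with a barrier measured from the complex of the two partners. The bond orders are of Wiberg's kind, in the IAO basis.

Look at the pairs C9-C6 and O7-C8 along the path: once 2% of the stretch of the path in which the bonds change lies behind, the electronic energy at B3LYP-D3(BJ)/def2-SVP in the gas phase has come to 4.3 kcal/mol above the complex of the two partners; C9-C6 measures 2.84 Å (bond order 0.03), O7-C8 measures 2.43 Å (0.09).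

Where does the transition state lie? The transition state lies at 52% of the stretch of the path in which the bonds change. The atoms to look at there are again C9 and C6, O7 and C8: once 52% of the stretch of the path in which the bonds change lies behind, the electronic energy at B3LYP-D3(BJ)/def2-SVP in the gas phase has come to 16.5 kcal/mol above the complex of the two partners; C9-C6 measures 2.32 Å (bond order 0.30), O7-C8 measures 1.80 Å (0.55).

How high is the pass? The computed path has a 16.5 kcal/mol barrier in electronic energy above the complex of the two partners at B3LYP-D3(BJ)/def2-SVP in the gas phase, and beside it stands a 17.1 kcal/mol barrier in electronic energy above the complex of the two partners at ωB97M-V/def2-TZVP//B3LYP-D3(BJ)/def2-SVP in the gas phase.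

Is that transition state early, central or late? Early or late is judged here by the bond orders: on average the two forming bonds have come 45% of their way at the transition state (early under 40%, late over 60%), which makes it central; the place on the way, in per cent of the stretch, is a second measure. The path has a single stage.

Now back to C9-C6 and O7-C8 once more: once 99% of the stretch of the path in which the bonds change lies behind, the electronic energy at B3LYP-D3(BJ)/def2-SVP in the gas phase has come to 3.6 kcal/mol below the complex of the two partners; C9-C6 measures 1.65 Å (bond order 0.87), O7-C8 measures 1.46 Å (0.91).

From the point at 99% of that stretch the energy has 5.2 kcal/mol yet to fall to the minimum at the product end of the path. The calculation gives a reaction energy that comes to -8.8 kcal/mol in electronic energy between the minima at the two ends of the path at B3LYP-D3(BJ)/def2-SVP in the gas phase. B3LYP-D3(BJ)/def2-SVP puts this step's reaction energy too high: on the same geometries ωB97M-V/def2-TZVP gives -19.5 kcal/mol.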